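`N[C:9](=O)[NH:8]N[C:7](N)=[O:2]`

Before any number, what has to happen to the bonds? N8-C7 forms and C9-O2 forms, while N8-C9 breaks. The drawn structures also show the double bond C7-O2 become a single bond. The reactant is `NC(=O)NNC(N)=O`, with labels `N[C:9](=O)[NH:8]N[C:7](N)=[O:2]`: a chain in which two nitrogen atoms, bonded to each other, each carry a carbonyl carbon with an amino group. The product is `N[C:9](=O)[O:2][C:7]1(N)N[NH:8]1`. In it the carbamoyl group on C9 has left N8 and sits on O2, and C7 has become part of a three-membered ring with the two nitrogen atoms.

How do these changes hang together at the saddle point? The reacting atoms N8, C7, O2 and C9 form a ring of four atoms there. That much can be read from the connectivity. What the drawing does not tell is the height of the barrier, and a sceptic has a second question at once: how far does that height depend on the level at which it is evaluated?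

What must be known before an energy means anything? The convention: energies are given in electronic energy at B3LYP-D3(BJ)/def2-SVP in the gas phase, unless something else is named, and a barrier is counted from the minimum at the reactant end of the path. The saddle point and the minima on both sides were optimised at B3LYP-D3(BJ)/def2-SVP. Every other level is a single point on those geometries.

What does leaving out the dispersion correction do, with the basis set kept? In the calculation, set against B3LYP-D3(BJ)/def2-SVP, B3LYP/def2-SVP//B3LYP-D3(BJ)/def2-SVP moves the barrier, counted from the minimum at the reactant end of the path, by 0.3 kcal/mol, which counts as about the same, both in electronic energy in the gas phase.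

What does the next level in the series do? Here, set against B3LYP-D3(BJ)/def2-SVP, M06-2X/def2-TZVP//B3LYP-D3(BJ)/def2-SVP lowers the barrier, counted from the minimum at the reactant end of the path, by 4.0 kcal/mol, both in electronic energy in the gas phase.

And the remaining level, with the same basis set as the one just named? For this saddle point, set against B3LYP-D3(BJ)/def2-SVP, ωB97M-V/def2-TZVP//B3LYP-D3(BJ)/def2-SVP lowers the barrier, counted from the minimum at the reactant end of the path, by 4.8 kcal/mol, both in electronic energy in the gas phase.

Shifts alone leave the sceptic unsatisfied. What are the heights themselves, level by level and in the same order? The computed result is that on the geometries optimised at B3LYP-D3(BJ)/def2-SVP, the saddle point's and those of the minima on both sides, the barrier in electronic energy above the minimum at the reactant end of the path in the gas phase comes to 92.5 kcal/mol at B3LYP-D3(BJ)/def2-SVP, 92.7 kcal/mol at B3LYP/def2-SVP, 88.5 kcal/mol at M06-2X/def2-TZVP and 87.7 kcal/mol at ωB97M-V/def2-TZVP.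

One question is still open. Where does the product minimum lie relative to the reactant minimum, and what does each level say of it? At the geometry's own level the calculation finds a 50.4 kcal/mol reaction energy in electronic energy between the minima at the two ends of the path at B3LYP-D3(BJ)/def2-SVP in the gas phase. With the dispersion correction left out it comes to a 50.2 kcal/mol reaction energy in electronic energy between the minima at the two ends of the path at B3LYP/def2-SVP//B3LYP-D3(BJ)/def2-SVP in the gas phase. The third level in the series yields a 43.8 kcal/mol reaction energy in electronic energy between the minima at the two ends of the path at M06-2X/def2-TZVP//B3LYP-D3(BJ)/def2-SVP in the gas phase. The final single points return a 45.0 kcal/mol reaction energy in electronic energy between the minima at the two ends of the path at ωB97M-V/def2-TZVP//B3LYP-D3(BJ)/def2-SVP in the gas phase.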